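In `COC[C:1]1=[CH:4][CH2:3][N:8]=[N:5][C@H:2]1c1ccccc1>>COC/[C:1]([CH:4]=[CH2:3])=[CH:2]\c1ccccc1.[N:8]#[N:5]`, two bonds have to break, C3-N8 and C2-N5, and no pair of atoms that stood apart in the reactant is joined in the products. The reactant `COC[C:1]1=[CH:4][CH2:3][N:8]=[N:5][C@H:2]1c1ccccc1` is a six-membered ring with two adjacent nitrogen atoms. C2 carries the phenyl group and C1 the methoxymethyl group, and both groups stay in place. C4-C1, drawn double in the ring, drops to a single bond in the open chain, while C3-C4 and C1-C2 each rise to a double bond. N5-N8, drawn double in the ring, ends as the triple bond of the departing molecule. The methylene carbon C3 ends as the terminal carbon of the chain. As drawn, from left to right, this step is a retro-Diels-Alder loss of dinitrogen from a 3,6-dihydropyridazine to a diene.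

Three questions are open. How high is the saddle point between these structures? From which point is that height counted? How far does the number move when the level changes on the same geometries?

A convention comes before any energy: unless something else is named, an energy here is an electronic energy at ωB97M-V/def2-TZVP on geometries from B3LYP-D3(BJ)/def2-SVP in the gas phase, and a barrier is counted from the reactant at its lowest located minimum. The ring faces a barrier in electronic energy above the reactant at its lowest located minimum at ωB97M-V/def2-TZVP//B3LYP-D3(BJ)/def2-SVP in the gas phase that comes to 11.6 kcal/mol.

Now the starting point. One molecule reacts here, so the count starts on that molecule itself. The path begins at a minimum of its own, and from that start the saddle point carries a barrier in electronic energy above the minimum at the reactant end of the path at ωB97M-V/def2-TZVP//B3LYP-D3(BJ)/def2-SVP in the gas phase that comes to 11.2 kcal/mol.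

Now the level. The structures stay fixed, and only the energy evaluated on them changes. On the geometries optimised at B3LYP-D3(BJ)/def2-SVP, the saddle point's and those of the minima on both sides, the barrier in electronic energy above the reactant at its lowest located minimum in the gas phase comes to 7.7 kcal/mol at B3LYP-D3(BJ)/def2-SVP, 6.5 kcal/mol at B3LYP-D3(BJ)/6-31G(d), 10.3 kcal/mol at M06-2X/6-311+G(d,p), 13.2 kcal/mol at ωB97X-D/def2-SVP and 11.6 kcal/mol at ωB97M-V/def2-TZVP. Each of these levels can then be set against the level of the geometries, one at a time. To begin with, going from B3LYP-D3(BJ)/def2-SVP to B3LYP-D3(BJ)/6-31G(d)//B3LYP-D3(BJ)/def2-SVP, in electronic energy in the gas phase, lowers the barrier, counted from the reactant at its lowest located minimum, by 1.1 kcal/mol. Next, going from B3LYP-D3(BJ)/def2-SVP to M06-2X/6-311+G(d,p)//B3LYP-D3(BJ)/def2-SVP, in electronic energy in the gas phase, raises the barrier, counted from the reactant at its lowest located minimum, by 2.6 kcal/mol. Finally, going from B3LYP-D3(BJ)/def2-SVP to ωB97X-D/def2-SVP//B3LYP-D3(BJ)/def2-SVP, in electronic energy in the gas phase, raises the barrier, counted from the reactant at its lowest located minimum, by 5.5 kcal/mol.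

Where does the step lead? Past the saddle point stand the open-chain diene `C=C/C(=C/c1ccccc1)COC` and dinitrogen `N#N`. The step has a -37.5 kcal/mol reaction energy in electronic energy between the minima at the two ends of the path at ωB97M-V/def2-TZVP//B3LYP-D3(BJ)/def2-SVP in the gas phase. It also shows a -35.2 kcal/mol reaction energy in electronic energy between the minima at the two ends of the path at B3LYP-D3(BJ)/def2-SVP in the gas phase.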